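The rings of `C(c1c(C)oc(n1)-c1ccccc1C)N1CC[CH:6](CC1)[C:1]([N:3]1[CH2:2]CN(C2CCN(CC2)C)C[CH2:5]1)=[O:4]` form one chain. A benzene ring with a methyl group beside its point of attachment is bonded directly to an oxazole ring. That oxazole ring carries a methyl group and a methylene link, and the link ends at the nitrogen of a piperidine ring. C6, opposite that nitrogen in the ring, holds the carbonyl carbon C1, and C1 is bonded to O4 and to N3 of a piperazine ring. The far nitrogen of the piperazine ring is bonded to a second piperidine ring, whose own nitrogen carries a methyl group. OrbMol v2 (a neural network potential) gave both energies and geometries. The moving part is C1-N3, the link between the carbonyl and the piperazine ring. What happens here is a turn about the carbon-nitrogen bond of a tertiary amide. N3 holds the ring methylene carbons C2 and C5, and C1 holds O4 and C6. Which ring carbon faces O4 at each end of the motion? How far does C1-N3 stretch on the way up, what happens to the geometry at N3, and what does the passage cost?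

At the start C5 stands on the side of O4, and at the end C2 does. C5 and C2 are alike in the drawing, so any gap between the ends comes from the shape of the rest. The dihedral angle O4-C1-N3-C2 runs from about -175° at the start to 62° at the transition state and to about 0° at the end. The dihedral angle O4-C1-N3-C5 moves from about 0° through -63° at the transition state to about -170°. At the saddle point C5 and C2 straddle the carbonyl plane and lean toward O4. At the transition state C1-N3 comes to 1.44 Å; it is 1.36 Å at the start and 1.36 Å at the end. The angle sum at N3 reads about 335° at the transition state, against 360° at the start and 359° at the end. At the saddle point C1-C6 stands at 1.51 Å; it is 1.52 Å at the start and 1.52 Å at the end. C1-O4 passes from 1.22 Å through 1.21 Å at the transition state to 1.22 Å. The group joined through C6-C1 turns as well. Here that group is the piperidine ring at C6, with the oxazole and benzene rings trailing behind it. Gas-phase electronic energy is meant, counted from the starting minimum. The passage requires a climb of 16.2 kcal/mol to the saddle point. The barrier comes from a single initial conformer. The end lies 2.9 kcal/mol above the start. Just one of the two paths over the top was computed. The end is separated from the saddle point by a return barrier of 13.3 kcal/mol. The potential imitates ωB97M-V with def2-TZVPD.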